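`Cn1n[cH:8][c:2]2c1cc[cH:9][c:5]2-[c:3]1[c:1]([C:6]#N)c(NC(=O)c2nc3c(s2)CNCC3)cc[cH:7]1`

Read from its partly saturated end, the structure opens with a six-membered ring holding one ring nitrogen with its hydrogen. This ring shares an edge with a five-membered aromatic ring of sulfur and nitrogen, and the carbon between those two atoms carries an amide carbonyl. The amide nitrogen sits on a benzene ring, which also carries a cyano group. At C3 that benzene ring is bonded to C5 of a second bicyclic unit, where a six-membered aromatic ring is fused to a five-membered ring with two adjacent nitrogens, one of them methylated. The moving part is the bond C5-C3, joining the benzene ring to this unit. The step is a biaryl-type turn through the plane. Next to the axis, C9 bears a hydrogen, C2 belongs to a fused ring, C7 bears a hydrogen and C1 bears a cyano group. In the flat form C2 lines up with C7, and C9 with C1. A neural network potential named OrbMol v2 supplied both energies and geometries.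

The forecaster pictured the form with both rings in one plane and saw two contacts arising at once. On one edge H9 on C9 pressed against C1 and the cyano carbon C6, and although the cyano group was slim and linear, its root carbon stayed in the plane, which made this contact somewhat costlier than an ordinary hydrogen contact. On the other edge H7 on C7 met H8 across the ring fusion, a contact judged milder than in a naphthalene, as the five-membered ring splayed H8 outward, yet worse than a plain biphenyl hydrogen pair. Together the two were taken to cost more than an ortho-cyano biphenyl and far less than a true tri-ortho system. Relief was counted as well: both rings could bend, the angles at C3 and C5 could open, the cyano group could bend away, and the conjugation lost at the minimum returned a little in the flat form. On that reasoning the forecaster committed to a barrier moderately above that of the ortho-cyano biphenyl. For the start, the forecaster pictured well twisted rings, somewhat beyond plain biphenyl on account of the cyano group and the fusion.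

The potential was fitted to ωB97M-V in def2-TZVPD. The calculation follows the turn about C5-C3 from the first minimum over the transition state to the second minimum. The angle between the two ring planes reads 0° at the transition state, against about 50° in the first minimum and about 50° in the second minimum. The guess for the twist at the start, 55°, lay about 5° too wide. At the saddle point the torsion angle C2-C5-C3-C1 comes to 180°. Where C2 passes C7, H8···H7 closes to 1.74 Å in the transition state. On the edge where C9 faces C1, the closest contact at the transition state is H9···C6 at 2.09 Å. C5-C3 reads 1.50 Å in the transition structure, against 1.48 Å in the first minimum and 1.48 Å in the second minimum. The angle C2-C5-C3 is 120° in the first minimum, 123° in the transition structure and 120° in the second minimum. Values are gas-phase electronic energy, measured from the starting minimum, unless noted. The passage calls for a climb of 9.7 kcal/mol in electronic energy to the saddle point, and the same step carries a free energy barrier of 10.7 kcal/mol at 298 K (low modes after Grimme). One starting conformer underlies the barrier. The guess for the barrier in electronic energy, 6.5 kcal/mol, lay 3.2 kcal/mol too low. The end minus the start is 0.1 kcal/mol in electronic energy, too little to call one the lower. In free energy at 298 K the end lies at 0.1 kcal/mol against the start. Only this passage was computed, not the one that brings C2 past C1.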